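The bonds to be made and broken are read from the reaction as drawn, `CO[C@@H]1[C@@H](C)[C@H:8]2[C:3](=O)[O:2][C@@H:7]1[CH:5]=[CH:6]2>>O=[C:3]=[O:2].CO[C@@H]1[C@@H](C)[CH:8]=[CH:6][CH:5]=[CH:7]1`: C8-C3 and C7-O2 break. As drawn, from left to right, this step is a retro-Diels-Alder loss of carbon dioxide from the bicyclic adduct of a 2-pyrone and an alkene. The reactant `CO[C@@H]1[C@@H](C)[C@@H:8]2[CH:6]=[CH:5][C@H:7]1[O:2][C:3]2=O` is a bicycle in which the bridgehead atoms C8 and C7 are linked by three bridges: C3 and O2, which form the ester group; C6 and C5, which carry the double bond; and a saturated pair of ring carbons, one bearing a methyl group and the other a methoxy group. C8 carries a hydrogen, C3, C6 and the methyl-bearing carbon; C7 carries a hydrogen, O2, C5 and the methoxy-bearing carbon. C3 also bears the carbonyl oxygen. On the product side stand two molecules. Carbon dioxide, `O=[C:3]=[O:2]`, consists of C3 with its carbonyl oxygen and O2, and O2-C3 rises to a double bond. The other product, `CO[C@H]1[CH:7]=[CH:5][CH:6]=[CH:8][C@@H]1C`, is a ring of six carbons. In it C8-C6 and C5-C7 each rise to a double bond, and C6-C5 drops to a single bond. The geometries come from B3LYP-D3(BJ)/def2-SVP and stay the same at both levels; reaction energies are differences between the separate, relaxed molecules of the two sides; the comparison is of electronic energies in the gas phase. This step's reaction energy reads -8.0 kcal/mol at B3LYP/def2-SVP and -2.0 kcal/mol at B3LYP-D3(BJ)/def2-SVP: the reaction energy shifts by +6.0 kcal/mol. For this class (384 counted steps), the median shift is +6.2 kcal/mol, with eight of ten between +5.5 kcal/mol and +7.2 kcal/mol; this step, one of those counted, lies inside that span. As to a further step of the class, its reaction energy at B3LYP/def2-SVP plus 6.2 kcal/mol stands for the one at B3LYP-D3(BJ)/def2-SVP, allowing 1.0 kcal/mol (how far the span above reaches from its median); that margin is on the change of level alone. Applied to this step, the rule turns -8.0 kcal/mol into -1.8 kcal/mol (plus 6.2 kcal/mol); at B3LYP-D3(BJ)/def2-SVP the calculation gives -2.0 kcal/mol, 0.2 kcal/mol away, inside the margin.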